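Study note, written so I can redo this cold. The ring in `Br[c:7]1nc[cH:9][n:8][n:1]1` has six atoms, three of them nitrogen. C7 carries the bromine and sits between N1 and the third ring nitrogen. C9 carries a hydrogen and is bonded to N8, and N1 and N8 are bonded to each other. The partner `[CH:3]#[C:6]Cc1ccccc1Cl` is a terminal alkyne: C3 carries a hydrogen, and C6 carries a methylene group joined to a benzene ring with chlorine on the neighbouring carbon.

The reaction as drawn: `Br[c:7]1nc[cH:9][n:8][n:1]1.Clc1ccccc1C[C:6]#[CH:3]>>Clc1ccccc1C[c:6]1[c:7](Br)nc[cH:9][cH:3]1.[N:8]#[N:1]`. Reading the labels, C7-C6 and C9-C3 are the new bonds, while C7-N1 and N8-C9 break. N1 and N8 leave as `N#N`, and the bromine stays on C7. The new ring of `Clc1ccccc1Cc1cccnc1Br` has six atoms, one of them nitrogen.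

As drawn, from left to right, this step is a Diels-Alder reaction of a triazine or pyridazine with an alkyne in which dinitrogen leaves in the same kinetic step. From the saddle point the path followed at this level leads down to the aromatic ring and dinitrogen and passes the bicyclic adduct's geometry without stopping at a minimum.

That leaves one saddle point to pin down. How high is it in bare electronic energy? How far does the figure move from one kind of energy to the next? What do other levels give on the same geometries, and what does continuum solvent do?

For the baseline, here the level is ωB97M-V/def2-TZVP//B3LYP-D3(BJ)/def2-SVP in the gas phase, energies are told in electronic energy and a barrier is measured from the separated molecules, save where something else is named. The calculation places the saddle point at a barrier of 24.1 kcal/mol at ωB97M-V/def2-TZVP//B3LYP-D3(BJ)/def2-SVP in the gas phase, in electronic energy, above the separated molecules.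

Zero-point energy is the vibrational energy that a molecule keeps even in its lowest vibrational state. With that term included, the saddle point lies at a barrier of 24.7 kcal/mol at ωB97M-V/def2-TZVP//B3LYP-D3(BJ)/def2-SVP in the gas phase, in electronic energy with zero-point energy, above the separated molecules. Enthalpy comes next, with a barrier of 24.4 kcal/mol at ωB97M-V/def2-TZVP//B3LYP-D3(BJ)/def2-SVP in the gas phase, in enthalpy, above the separated molecules. Free energy brings a barrier of 37.6 kcal/mol at ωB97M-V/def2-TZVP//B3LYP-D3(BJ)/def2-SVP in the gas phase, in free energy (harmonic, 1 atm), above the separated molecules. Swapping the treatment of the low modes brings a barrier of 39.1 kcal/mol at ωB97M-V/def2-TZVP//B3LYP-D3(BJ)/def2-SVP in the gas phase, in free energy (low modes after Grimme, 1 atm), above the separated molecules. Changing the standard state of the harmonic figure gives a barrier of 35.7 kcal/mol at ωB97M-V/def2-TZVP//B3LYP-D3(BJ)/def2-SVP in the gas phase, in free energy (harmonic, 1 M), above the separated molecules. The same change with the other low-mode treatment gives a barrier of 37.2 kcal/mol at ωB97M-V/def2-TZVP//B3LYP-D3(BJ)/def2-SVP in the gas phase, in free energy (low modes after Grimme, 1 M), above the separated molecules.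

Now the geometries stay put and the method changes: the barrier in electronic energy above the separated molecules in the gas phase, always with the saddle point and the minima on both sides as optimised at B3LYP-D3(BJ)/def2-SVP, comes to 19.6 kcal/mol at B3LYP-D3(BJ)/def2-SVP, 19.4 kcal/mol at PBE0-D3(BJ)/def2-TZVP, 23.7 kcal/mol at ωB97X-D/def2-SVP, 26.7 kcal/mol at ωB97X-D/def2-TZVP and 24.1 kcal/mol at ωB97M-V/def2-TZVP. Against the geometry's own level, from B3LYP-D3(BJ)/def2-SVP to PBE0-D3(BJ)/def2-TZVP//B3LYP-D3(BJ)/def2-SVP the barrier, counted from the separated molecules, moves by 0.2 kcal/mol: the two values count as about the same; both barriers are in electronic energy in the gas phase. On the same reference, from B3LYP-D3(BJ)/def2-SVP to ωB97X-D/def2-SVP//B3LYP-D3(BJ)/def2-SVP the barrier, counted from the separated molecules, rises by 4.1 kcal/mol; both barriers are in electronic energy in the gas phase. Likewise, from B3LYP-D3(BJ)/def2-SVP to ωB97X-D/def2-TZVP//B3LYP-D3(BJ)/def2-SVP the barrier, counted from the separated molecules, rises by 7.1 kcal/mol; both barriers are in electronic energy in the gas phase.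

Continuum solvent comes last. Here, going from the gas phase to a conductor-like polarizable continuum model of toluene at B3LYP-D3(BJ)/def2-SVP, in electronic energy, moves the barrier, counted from the separated molecules, by 0.3 kcal/mol: the two values count as about the same. With the second model, going from the gas phase to the SMD (solvation model based on density) continuum model of toluene at B3LYP-D3(BJ)/def2-SVP, in electronic energy, raises the barrier, counted from the separated molecules, by 1.9 kcal/mol. For the other solvent, going from the gas phase to a conductor-like polarizable continuum model of acetonitrile at B3LYP-D3(BJ)/def2-SVP, in electronic energy, moves the barrier, counted from the separated molecules, by 0.5 kcal/mol: the two values count as about the same. Finally, going from the gas phase to the SMD (solvation model based on density) continuum model of acetonitrile at B3LYP-D3(BJ)/def2-SVP, in electronic energy, raises the barrier, counted from the separated molecules, by 1.5 kcal/mol.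

Where does the step lead? The path ends with a reaction energy of -99.7 kcal/mol at B3LYP-D3(BJ)/def2-SVP in the gas phase, in electronic energy, between the minima at the two ends of the path. The baseline method gives a reaction energy of -102.0 kcal/mol at ωB97M-V/def2-TZVP//B3LYP-D3(BJ)/def2-SVP in the gas phase, in electronic energy, between the minima at the two ends of the path.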